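How high is the barrier for `C[C:2](=[CH2:4])[CH2:6][S@:1](C)=[N:8]C(=O)c1ccc(F)cc1>>C[C:2]([CH2:4][N:8](C(=O)c1ccc(F)cc1)[S:1]C)=[CH2:6]`, and what does its transition state look like?

The forecaster reasoned from the drawing alone that a weak sulfur-nitrogen π bond and a sulfur-carbon bond would be traded for a strong carbon-nitrogen bond. The step drawn here, read from left to right, is a [2,3] rearrangement of an allyl sulfilimine to an N-allyl sulfenamide.

Let us read the drawing atom by atom, as the forecaster did. S1 is bonded to a methyl group, to C6 and to N8, and N8 carries a para-fluorobenzoyl group. C6 is joined to C2, and C2 bears a methyl group and a double bond to the terminal carbon C4. Going across the arrow, C4-N8 forms and C6-S1 breaks, C4-C2 and S1-N8 each drop to a single bond, and C2-C6 rises to a double bond.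

From there the forecaster argued that the aroyl group should raise the barrier by making nitrogen less nucleophilic. It also reasoned that the methyl group on C2 should help by stabilising positive character at the allylic centre. The forecaster concluded with one firm figure for the barrier. It reasoned that so strongly exergonic a step should have an early transition state. C6-S1 should be only moderately stretched there, and C4-N8 should still be long. The forecaster guessed the same length for both bonds at that point.

Now we can open the calculation. The setting, unless another is named: electronic energy, ωB97X-D/def2-SVP//B3LYP-D3(BJ)/def2-SVP, the gas phase, with a barrier measured from the reactant at its lowest located minimum. Take the two ends of the step to begin with: they are separated by a -24.2 kcal/mol reaction energy at ωB97X-D/def2-SVP//B3LYP-D3(BJ)/def2-SVP in the gas phase, in electronic energy, between the reactant and the product, each at its lowest located minimum.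

Now the climb itself. Keeping the structures of the saddle point and of the minima on both sides as B3LYP-D3(BJ)/def2-SVP gave them, the barrier in electronic energy above the reactant at its lowest located minimum in the gas phase is 13.5 kcal/mol at B3LYP-D3(BJ)/def2-SVP, 18.1 kcal/mol at B3LYP-D3(BJ)/def2-TZVP, 21.2 kcal/mol at M06-2X/6-311+G(d,p), 25.7 kcal/mol at ωB97M-V/def2-TZVP and 20.5 kcal/mol at ωB97X-D/def2-SVP. The blind forecast of 20.0 kcal/mol for the barrier in electronic energy above the reactant at its lowest located minimum at ωB97X-D/def2-SVP//B3LYP-D3(BJ)/def2-SVP in the gas phase turned out 0.5 kcal/mol too low, which counts as a hit.

Next come the two changing bonds, beginning with the breaking one. The path opens with C6-S1 measuring 1.87 Å at the reactant end of the path, and the saddle point has C6-S1 measuring 2.54 Å at the transition state. The forecast of 2.25 Å for C6-S1 turned out 0.29 Å too short.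

The forming bond is best read from the other end of the path, which has C4-N8 measuring 1.47 Å at the product end of the path, while the saddle point has C4-N8 measuring 2.28 Å at the transition state. The forecast of 2.25 Å for C4-N8 turned out 0.03 Å too short, which counts as a hit.

The motion across the saddle point comes with a single imaginary frequency of 233i cm-1. C4-N8 makes up 71% of the stretching of the two forming and breaking bonds in the imaginary mode, and C6-S1 makes up 29% of the stretching of the two forming and breaking bonds in the imaginary mode. The path has a single stage.

Lengths give us one measure, so let us take up a second. For this one, the charges are IAO charges and the bond orders are of Wiberg's kind, in the IAO basis, at B3LYP-D3(BJ)/def2-SVP. The saddle point has a bond order of 0.29 for C4-N8 at the transition state beside a bond order of 0.31 for C6-S1. In the carbon frame stand a bond order of 1.45 for C2-C6 and a bond order of 1.46 for C4-C2.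

On the sulfur atom, the calculation goes from S1 with a charge of 0.87 e at the reactant end of the path to S1 with a charge of 0.52 e at the transition state. On the nitrogen atom, it goes from N8 with a charge of -0.71 e at the reactant end of the path to N8 with a charge of -0.56 e at the transition state.

Now put the progress of the two bonds side by side. C4-N8 has made 29% of its change in bond order, and C6-S1 has made 64% of its change in bond order. Along the path C4-N8 lags behind C6-S1. On average the two forming and breaking bonds stand at 47% of their change in bond order at the transition state.

As to the overall look of the saddle point, the blind forecast that the transition state would be early does not hold: this is a central transition state. Oxidised sulfur needs a larger basis than def2-SVP. With the geometries unchanged, a better level, ωB97M-V/def2-TZVP, gives this step a reaction energy of -14.6 kcal/mol.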